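The bonds to be made and broken are read off `FC(F)[C:5]#[N+:6][S-:1].C[C:9](C)=[CH:8]c1ccco1>>C[C:9]1(C)[C:5](C(F)F)=[N:6][S:1][C@H:8]1c1ccco1`. As drawn, from left to right, this step is a 1,3-dipolar cycloaddition of a nitrile sulfide to an alkene. Two bonds form, C5-C9 and S1-C8, and no bond breaks outright: every atom of both reactants stays in the product. Two other bonds change their drawn order: C5-N6 drops from a triple to a double bond, and C9-C8 drops to a single bond. The nitrile sulfide `FC(F)[C:5]#[N+:6][S-:1]` reacts through the chain of C5, N6 and S1, with a formal positive charge on N6 and a formal negative charge on the terminal S1. C5 carries a difluoromethyl group, whose carbon bears two fluorines and one hydrogen. The alkene `C[C:9](C)=[CH:8]c1ccco1` has its double bond between C8 and C9, and its two ends are different. C9 bears two methyl groups and no hydrogen. C8 bears one hydrogen and a furan ring, attached through the ring carbon next to the oxygen. The new bonds therefore join the methyl-bearing C9 to the carbon end of the chain and the furan-bearing C8 to the sulfur end. The product `C[C:9]1(C)[C:5](C(F)F)=[N:6][S:1][C@H:8]1c1ccco1` contains a new five-membered ring of S1, N6, C5, C9 and C8, in which N6 and S1 are neutral as drawn. C9 now bears its two methyl groups, C5 and C8, with four carbon neighbours in all. C8, which bears S1, C9, the hydrogen and the furan ring, is a stereocentre drawn in one configuration.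

Barriers from the complex of the two partners, in electronic energy, in the gas phase, on geometries optimised at B3LYP-D3(BJ)/def2-SVP. From the separated molecules this step's barrier at B3LYP-D3(BJ)/def2-SVP reads 1.4 kcal/mol; they first bind to a complex 10.0 kcal/mol below them, and from that complex the barriers here are counted. The depth of the complex is no sharp number here: in a double-zeta basis close partners borrow each other's basis functions, and that lowers both the complex and the transition state by a few kcal/mol against the separated molecules. The barrier of this step: 11.4 kcal/mol at B3LYP-D3(BJ)/def2-SVP; 11.8 kcal/mol at B3LYP-D3(BJ)/def2-TZVP; the move, +0.4 kcal/mol. That move has a median of +0.7 kcal/mol in its class (667 steps computed alike) and runs from +0.1 kcal/mol to +1.1 kcal/mol in eight of ten: this step lies inside that span. A next step of this class computed alike: its barrier at B3LYP-D3(BJ)/def2-SVP plus the class's median, give or take 0.6 kcal/mol, is what to expect at B3LYP-D3(BJ)/def2-TZVP: it held in eight of ten or more of these steps. On this step itself 11.4 kcal/mol with the median added gives 12.1 kcal/mol, 0.3 kcal/mol from the 11.8 kcal/mol at B3LYP-D3(BJ)/def2-TZVP: within that allowance; taken as it is, the barrier at B3LYP-D3(BJ)/def2-SVP misses that at B3LYP-D3(BJ)/def2-TZVP by 0.4 kcal/mol; this step is itself among the 667 steps counted.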